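`C=[CH:7][N:5](O)[C:6](C)=[O:9]`

The bonds to look at, one to make and one to break, are C7-O9 and C7-N5 in `C=[CH:7][N:5](O)[C:6](C)=[O:9]>>C=[CH:7][O:9]/[C:6](C)=[N:5]/O`. What changes in this step is this: a carbon-oxygen bond forms, a carbon-nitrogen bond breaks, a carbon-nitrogen single bond becomes a double bond and a carbon-oxygen double bond becomes a single bond; the class of this step holds steps that start from one molecule, taken from two public data sets and computed anew, that share one pattern of such changes with it. The sorting looks at the changing bonds and at which of them share an atom, at nothing beyond in the molecule; the members hold up to 10 non-hydrogen atoms.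

The reactant is an acetamide whose nitrogen, N5, bears no hydrogen. N5 carries three groups: the acyl carbon C6, a hydroxy group, and a vinyl group joined through its CH carbon, C7, whose other end is a methylene. C6 carries a methyl group and is double-bonded to O9, the carbonyl oxygen. O9 bears nothing else. C7 and O9 are not bonded in the reactant; they stand at opposite ends of the chain C7, N5, C6, O9. In the step, the vinyl group leaves N5 and lands on O9. At the saddle point C7, N5, C6 and O9 form a ring of four atoms. In the product, O9 is an ether oxygen between C7 and C6, C6-N5 is a double bond, C6-O9 is a single bond, and N5 bears C6 and the hydroxy group. As drawn, the vinyloxy group on C6 and the hydroxy group on N5 stand on opposite sides of the C6-N5 double bond.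

Both barriers are electronic energies in the gas phase, counted from the minimum at the reactant end of the path, on geometries from B3LYP-D3(BJ)/def2-SVP. This step's barrier is 64.1 kcal/mol at B3LYP/def2-SVP and 64.9 kcal/mol at B3LYP-D3(BJ)/def2-SVP: it moves by +0.8 kcal/mol. The 122 steps of its class computed alike show +0.3 kcal/mol in the median for that change, eight of ten between -0.5 kcal/mol and +1.0 kcal/mol: this step lies inside that span. The class's median move is small, +0.3 kcal/mol, so it is the allowance that counts; for a next step computed alike expect the barrier at B3LYP-D3(BJ)/def2-SVP within 0.8 kcal/mol of its barrier at B3LYP/def2-SVP plus the class's median: it held in eight of ten or more of these steps. This step's own barriers, 64.1 kcal/mol at B3LYP/def2-SVP and 64.9 kcal/mol at B3LYP-D3(BJ)/def2-SVP, differ by 0.8 kcal/mol; the sum with the median, 64.4 kcal/mol, is 0.5 kcal/mol off, within the allowance. This step is itself among the 122 steps counted.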